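`[H]/N=[CH:6]\[CH:7]=[CH:8]/[O:9]O`

C6-O9 forms, C6-C7 breaks, C8-O9 breaks, and C8-C7 rises to a triple bond: `[H]/N=[CH:6]\[CH:7]=[CH:8]/[O:9]O>>[CH:8]#[CH:7].[H]/N=[CH:6]\[O:9]O`. The steps classed with this one are steps that start from one molecule, taken from a public data set and computed anew; they share one pattern of bonds with it: a carbon-oxygen bond forms, a carbon-carbon bond breaks, a carbon-oxygen bond breaks and a carbon-carbon double bond becomes a triple bond. The class takes in which changing bonds share an atom and leaves out all else in a structure; in size the members go up to 10 non-hydrogen atoms. The reactant `[H]/N=[CH:6]\[CH:7]=[CH:8]/[O:9]O` is an open chain of six non-hydrogen atoms, with no ring and no formal charge. At one end stands an imine: a nitrogen with its own hydrogen, double-bonded to C6. At the other end stands a hydroperoxy group, whose inner oxygen O9 is bonded to C8. C7 and C8 share a carbon-carbon double bond, and C6, C7 and C8 each bear one hydrogen. As drawn, C6 and O9 stand cis across that double bond, and the hydrogen on nitrogen stands cis to C7 across the imine double bond. At the saddle point the reacting atoms C6, C7, C8 and O9 form a ring of four atoms. The new triple bond stands in acetylene, `[CH:8]#[CH:7]`, and the new C6-O9 bond stands in `[H]/N=[CH:6]\[O:9]O`, where C6 now bears the hydroperoxy group through O9 in place of C7. Barriers from the minimum at the reactant end of the path, in electronic energy, in the gas phase, on geometries optimised at B3LYP-D3(BJ)/def2-SVP. From B3LYP-D3(BJ)/def2-SVP to ωB97M-V/def2-TZVP this step's barrier goes from 92.0 kcal/mol to 91.7 kcal/mol: by -0.3 kcal/mol. Over 87 steps of the class, computed alike, that change has a median of +0.3 kcal/mol; its middle eight tenths run from -4.0 kcal/mol to +4.1 kcal/mol: this step lies inside that span. From B3LYP-D3(BJ)/def2-SVP to ωB97M-V/def2-TZVP the class hardly moves in the median, by +0.3 kcal/mol; a next step of this class computed alike is best given the allowance: 4.3 kcal/mol around its barrier at B3LYP-D3(BJ)/def2-SVP with the median added, which held for eight of ten or more of the counted steps. If nothing is added, this step's barrier at B3LYP-D3(BJ)/def2-SVP is 0.3 kcal/mol off the one at ωB97M-V/def2-TZVP; once the median is added the distance is 0.6 kcal/mol (the sum: 92.3 kcal/mol): within the allowance; on this step the median added makes the miss larger, not smaller. This step belongs to the 87 steps counted.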